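`C[SiH:9](C)[O:1]/[CH:8]=[CH:6]\[CH:2]=[N:4]\c1ccccc1`

Si9 carries two methyl groups and one hydrogen, and it sits on O1; at the other end of the chain, N4 carries a phenyl group: `C[SiH:9](C)[O:1]/[CH:8]=[CH:6]\[CH:2]=[N:4]\c1ccccc1>>C[SiH:9](C)[N:4](c1ccccc1)/[CH:2]=[CH:6]\[CH:8]=[O:1]`. The step drawn here, read from left to right, is a 1,5-shift of a silyl group from oxygen to nitrogen.

Notes on the left-hand molecule, `C[SiH:9](C)[O:1]/[CH:8]=[CH:6]\[CH:2]=[N:4]\c1ccccc1`. The chain runs O1, C8, C6, C2, N4: five atoms, with the dimethylsilyl group on the oxygen end. O1 bears Si9 and C8, both by single bonds. C6-C8 is drawn as a double bond, with O1 and C2 cis across it. C2-C6 is the single bond in the middle of the chain. N4-C2 is the imine double bond, and the phenyl group on N4 is drawn trans to C6 across it. C8, C6 and C2 each bear one hydrogen, and the chain has no other substituent.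

Now the bond changes. Two bonds are made or lost outright, both at silicon: N4-Si9 forms and O1-Si9 breaks. Si9 keeps its two methyl groups and its hydrogen throughout. The other four changes lie in the backbone of the chain. C8-O1, a single bond in the reactant, rises to a double bond. C6-C8 drops to a single bond. C2-C6 rises to a double bond. N4-C2 drops to a single bond.

The product, `C[SiH:9](C)[N:4](/[CH:2]=[CH:6]\[CH:8]=[O:1])c1ccccc1`, has an aldehyde end at C8 and a silylated nitrogen at the other end: N4 now bears Si9, the phenyl group and C2, O1 bears C8 alone, and the new cis double bond between C2 and C6 has N4 and C8 on the same side.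

In this class one molecule passes through the saddle point; level, geometries and harmonic frequencies: B3LYP-D3(BJ)/def2-SVP; an ideal gas, 298.15 K, 1 atm; barriers count from the reactant at its lowest located minimum. The Gibbs free energy of activation is the electronic barrier plus the changes in zero-point energy and thermal enthalpy, plus the entropy term, which is minus the temperature times the change in entropy. A correction of +2.1 kcal/mol leads from 7.0 kcal/mol in electronic energy to 9.1 kcal/mol in free energy. The entropy term alone comes to +2.6 kcal/mol: a single molecule keeps its translation and nearly all its rotation on the way to the saddle point. In the 46 reactions counted for this class the median correction is +2.3 kcal/mol, four in five from +1.7 kcal/mol to +3.6 kcal/mol; here it lies inside that range. A margin of 1.3 kcal/mol around the electronic barrier plus 2.3 kcal/mol took in at least four in five of these reactions: keep it for a further reaction. For this reaction the sum is 9.3 kcal/mol, the computed barrier 9.1 kcal/mol: a gap of 0.2 kcal/mol, inside the margin.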